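`CC(C)C[S@@:8](=O)[O:9][CH2:7][CH:3]=[C:2](C)C`

Five reacting atoms make up the ring at the saddle point: S8, O9, C7, C3 and C2, in the step drawn as `CC(C)C[S@@:8](=O)[O:9][CH2:7][CH:3]=[C:2](C)C>>CC(C)C[S:8](=O)([C:2](C)(C)[CH:3]=[CH2:7])=[O:9]`. As drawn, from left to right, this step is a [2,3] rearrangement of an allyl sulfinate to an allyl sulfone. In the reactant, S8 carries an isobutyl group, a doubly bonded oxygen and O9, and it is drawn with a defined configuration. O9 links S8 to C7, a methylene carbon. C7 is attached to C3, a carbon with one hydrogen, and C3 is doubly bonded to C2, the alkene end with two methyl groups. The bond C7-O9 breaks, and a new bond, C2-S8, forms between the sulfur and that methyl-bearing alkene end. C2-C3 drops to a single bond, while C3-C7 rises to a double bond. O9-S8 also rises to a double bond. In the product, S8 is a sulfone sulfur with two doubly bonded oxygens, the isobutyl group and C2. C2 bears S8, two methyl groups and C3, and C7 is a terminal methylene. Both barriers count from the reactant at its lowest located minimum, at B3LYP-D3(BJ)/def2-SVP in the gas phase, with geometries and harmonic frequencies of that level; in this class one molecule passes through the saddle point. To the electronic barrier is added the change in zero-point energy, the energy that a molecule's vibrations keep even at absolute zero. In electronic energy the barrier is 32.2 kcal/mol, with zero-point energy 30.7 kcal/mol: this step's correction comes to -1.5 kcal/mol. 98 steps of the class are counted: their median correction is -1.2 kcal/mol, and four of five run from -1.5 kcal/mol to -0.9 kcal/mol; this step's correction lies at the lower end of that range. A margin of 0.3 kcal/mol around the electronic barrier less 1.2 kcal/mol took in at least four in five of these steps: keep it for a further step. What the median correction gives here, 31.0 kcal/mol, misses the computed 30.7 kcal/mol by 0.3 kcal/mol: inside the margin.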